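`O=C(C(F)(F)F)[C@H:9]1[CH:8]=[CH:4][CH2:5]1`

The bonds to be made and broken are the four that join C9, C8, C4 and C5 in `O=C(C(F)(F)F)[C@H:9]1[CH:8]=[CH:4][CH2:5]1>>O=C(C(F)(F)F)/[CH:9]=[CH:8]\[CH:4]=[CH2:5]`. The step drawn here, read from left to right, is an electrocyclic ring opening of a cyclobutene.

What is the molecule on the left? It is a ketone with a four-membered carbocycle on one side and a trifluoromethyl group on the other. The ring runs from C9 through C8 and C4 to C5 and back to C9. The one double bond of the ring joins C8 and C4.

What sits at each ring atom? C8 and C4 carry one hydrogen each, and C5 is a methylene carbon with two. C9 is the stereocentre of the molecule: it carries one hydrogen and the carbonyl carbon of the trifluoroacetyl group, the one substituent on the ring. That group therefore stands on one end of the bond that breaks, while the other end, C5, carries hydrogens alone. The carbonyl carbon, its oxygen and the three fluorine atoms have no labels, and none of their bonds changes as drawn.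

What happens to the ring bonds? All four change. C9-C5, the ring bond that shares no atom with C8-C4, breaks, and the ring is lost. C9-C8 rises to a double bond. C4-C5 rises to a double bond as well. C8-C4 drops to a single bond.

What is new in the product, `[CH2:5]=[CH:4]/[CH:8]=[CH:9]\C(=O)C(F)(F)F`? It is an open chain with a methylene end at C5. C9 is no longer a stereocentre: it now bears one hydrogen and the trifluoroacetyl group on a double bond, drawn cis, with that group and C4 on the same side.

Counted from the reactant at its lowest located minimum; in this class one molecule passes through the saddle point; all at B3LYP-D3(BJ)/def2-SVP, geometries and harmonic frequencies too, as an ideal gas at 298.15 K and 1 atm. A Gibbs free energy of activation adds to the electronic barrier the changes in zero-point energy, thermal enthalpy and, times minus the temperature, entropy. This reaction's barrier: 30.6 kcal/mol in electronic energy, 28.6 kcal/mol in free energy; the correction is -2.0 kcal/mol. The entropy term alone comes to -0.3 kcal/mol: a single molecule keeps its translation and nearly all its rotation on the way to the saddle point. In the 208 reactions counted for this class the median correction is -1.8 kcal/mol, four in five from -2.5 kcal/mol to -1.3 kcal/mol; here it lies inside that range. A margin of 0.7 kcal/mol around the electronic barrier less 1.8 kcal/mol took in at least four in five of these reactions: keep it for a further reaction. 30.6 kcal/mol less 1.8 kcal/mol leaves 28.8 kcal/mol; computed: 28.6 kcal/mol; the gap, 0.2 kcal/mol, lies inside the margin.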